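The question is how high the barrier of this step stands, what that number means, and where the step leads.

In `CC(=O)[CH:5]=[N+:8]=[N-:6]` an acetyl group sits on C5, which is bonded to N8, and N6 is the terminal nitrogen. In `C/[CH:2]=[CH:9]/C1CCC1` a methyl group sits on C2 and a cyclobutyl ring on C9, the two carbons of the double bond. The step as drawn is `CC(=O)[CH:5]=[N+:8]=[N-:6].C/[CH:2]=[CH:9]/C1CCC1>>CC(=O)[C@H:5]1[N:8]=[N:6][C@@H:2](C)[C@@H:9]1C1CCC1`. As drawn, from left to right, this step is a 1,3-dipolar cycloaddition of a diazo compound to an alkene. Two bonds form, C5-C9 and N6-C2, and C5-N8 and C9-C2 each drop to a single bond. The product holds a ring of five atoms: C5, N8, N6, C2 and C9. The carbonyl group on C5 is s-trans at the transition state.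

From the structures one would expect the internal double bond to react less readily than a terminal one. The forecaster reasoned that the cyclobutyl ring next to the forming C5-C9 bond should raise the barrier somewhat. It expected the s-trans form to lie slightly above its s-cis partner, which should add a little more. The forecaster reasoned that a carbon-carbon pi bond and a carbon-nitrogen pi bond would give way to two sigma bonds, which should make the step strongly exothermic. It expected the lost conjugation between the carbonyl group and the diazo unit to temper that.

The word barrier needs a definition before any number. Unless something else is named, an energy here is an electronic energy at ωB97M-V/def2-TZVP on geometries from B3LYP-D3(BJ)/def2-SVP in the gas phase and a barrier is counted from the separated molecules. The saddle point of this step carries a 19.2 kcal/mol barrier above the separated molecules, in electronic energy at ωB97M-V/def2-TZVP//B3LYP-D3(BJ)/def2-SVP in the gas phase. The blind forecast of 18.5 kcal/mol for the barrier in electronic energy above the separated molecules at ωB97M-V/def2-TZVP//B3LYP-D3(BJ)/def2-SVP in the gas phase was 0.7 kcal/mol too low, which counts as a hit.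

A second choice behind that number is the level of theory. Level after level on the same structures (the saddle point and the minima on both sides, from B3LYP-D3(BJ)/def2-SVP), the barrier in electronic energy above the separated molecules in the gas phase reads 14.6 kcal/mol at B3LYP-D3(BJ)/def2-SVP, 23.2 kcal/mol at B3LYP/6-31G(d), 18.3 kcal/mol at M06-2X/6-311+G(d,p), 21.4 kcal/mol at M06-2X/def2-TZVP and 19.2 kcal/mol at ωB97M-V/def2-TZVP. Set against the level that made the geometries, in electronic energy in the gas phase, the change from B3LYP-D3(BJ)/def2-SVP to B3LYP/6-31G(d)//B3LYP-D3(BJ)/def2-SVP raises the barrier, counted from the separated molecules, by 8.6 kcal/mol. The same reference serves for the next comparison: in electronic energy in the gas phase, the change from B3LYP-D3(BJ)/def2-SVP to M06-2X/6-311+G(d,p)//B3LYP-D3(BJ)/def2-SVP raises the barrier, counted from the separated molecules, by 3.7 kcal/mol. With the same reference once again, in electronic energy in the gas phase, the change from B3LYP-D3(BJ)/def2-SVP to M06-2X/def2-TZVP//B3LYP-D3(BJ)/def2-SVP raises the barrier, counted from the separated molecules, by 6.8 kcal/mol.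

The end of the path brings a reaction energy of -29.4 kcal/mol between the minima at the two ends of the path, in electronic energy at ωB97M-V/def2-TZVP//B3LYP-D3(BJ)/def2-SVP in the gas phase. The geometries' own level gives a reaction energy of -21.5 kcal/mol between the minima at the two ends of the path, in electronic energy at B3LYP-D3(BJ)/def2-SVP in the gas phase. Full separation gives a reaction energy of -34.2 kcal/mol between the separate, relaxed molecules of the two sides, in electronic energy at ωB97M-V/def2-TZVP//B3LYP-D3(BJ)/def2-SVP in the gas phase. The blind forecast of -36.0 kcal/mol for the reaction energy in electronic energy between the separate, relaxed molecules of the two sides at ωB97M-V/def2-TZVP//B3LYP-D3(BJ)/def2-SVP in the gas phase was 1.8 kcal/mol too low, which counts as a hit.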